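`O=C(C(F)(F)F)[C@:6]1(C(F)(F)F)[CH2:4][C:2](=O)[O:3]1>>O=[C:2]=[CH2:4].O=C(C(F)(F)F)[C:6](C(F)(F)F)=[O:3]`

`O=[C:2]1[CH2:4][C@@:6](C2CCCC2)(C(F)(F)F)[O:3]1>>O=[C:2]=[CH2:4].FC(F)(F)[C:6](C1CCCC1)=[O:3]`

The pair shown is made of two reactions of a single class: each time, from left to right as drawn, a [2+2] cycloreversion of a beta-lactone to a ketene and a carbonyl compound.

The one change between the two structures is the group on C6: a trifluoroacetyl group in the trifluoroacetyl member, a cyclopentyl group in the cyclopentyl member. The left-hand side of each reaction is a single molecule, a beta-lactone with a four-membered ring. Around that ring run C2, O3, C6 and C4; C2 carries the carbonyl oxygen, C4 is the methylene carbon, and C6 carries a trifluoromethyl group as well as the varied group. The right-hand side of each reaction is two molecules. One is ketene, the same in both members, made of C2, C4 and the carbonyl oxygen of C2. The other holds C6 and O3 as a carbonyl group: in the trifluoroacetyl member it is a diketone with a trifluoromethyl group at each end, and in the cyclopentyl member a ketone bearing a cyclopentyl group and a trifluoromethyl group. In both reactions C4-C6 breaks and O3-C2 breaks. C4-C2 rises to a double bond, and C6-O3 rises to a double bond. On the left-hand side the changed group is bonded to C6, a ring atom whose bonds change. On the right-hand side it is bonded to C6 again, now the carbonyl carbon joined to O3, and it stands apart from the ketene.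

Two reaction energies within 1.0 kcal/mol of each other are too close to call; otherwise the more negative one is named as the lower; the four reaction energies are electronic energies, computed at B3LYP-D3(BJ)/def2-SVP; right-hand side less left-hand side, taken between the separate, relaxed molecules of the two sides: that is either member's reaction energy; the structures of reactants and products were optimised once, in the gas phase, and both media use them. The trifluoroacetyl member's reaction energy in the gas phase amounts to 37.5 kcal/mol, the cyclopentyl member's to 33.1 kcal/mol: the cyclopentyl member is lower in reaction energy by 4.4 kcal/mol. In a conductor-like polarizable continuum model of acetonitrile, 38.3 kcal/mol is computed as the reaction energy of the trifluoroacetyl member, 33.9 kcal/mol as that of the cyclopentyl member, so that the cyclopentyl member lies 4.4 kcal/mol lower. Run the cyclopentyl member's reaction forwards and the trifluoroacetyl member's backwards, on paper: the energy of that exchange is the cyclopentyl member's reaction energy less the trifluoroacetyl member's. The trifluoroacetyl member's reaction energy shifts by +0.8 kcal/mol between the gas phase and the conductor-like model of acetonitrile; the cyclopentyl member's shifts by +0.8 kcal/mol: the difference stays at -4.4 kcal/mol, the same to the tenth. The count for this class covers 170 pairs built from 138 reactions: the median shift of a reaction energy is 0.4 kcal/mol in size, the median change of a difference 0.5 kcal/mol; eight in ten differences change by 1.0 kcal/mol or less; of 136 pairs with a lower member in the gas phase, that member is still the lower in the conductor-like model of acetonitrile in 129, the other one in none, and the call is too close in 7; this pair was itself counted for the class. Looking ahead to the next pair of this class, take the difference as it stands in the gas phase and use that value in the conductor-like model of acetonitrile: eight pairs out of ten stay within 1.0 kcal/mol; the lower member stays the lower in 129 of 136 pairs that can be ranked; in this class one reaction energy alone shifts no more than a difference changes: 0.4 kcal/mol against 0.5 kcal/mol in the median; what is measured is the change of medium, not the error of the continuum model. The rule holds exactly here: the difference is the same to the tenth at both settings; and the cyclopentyl member keeps the lower reaction energy from the gas phase to the conductor-like model of acetonitrile.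

How often such an estimate holds was counted on some computed cases of the class; for further cases it may hold less often.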